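The forecaster had the two structures, the bonds that change, the level and the medium in front of it, and it had no number from any calculation. The drawing is this: `CC(=O)C[N:6]1CCCC1.C[CH2:9][Br:5]>>CC(=O)C[N+:6]1([CH2:9]C)CCCC1.[Br-:5]`. The step drawn here, read from left to right, is a Menshutkin reaction (an amine with an alkyl halide). Partner A is `CC(=O)C[N:6]1CCCC1`, which bears N6, and partner B is `C[CH2:9][Br:5]`, which bears Br5 and C9.

Partner A has a five-membered ring with one nitrogen and four carbons in it. That nitrogen is N6. It carries three carbons, two of them in the ring, and the third is a methylene that leads straight to a ketone group with a methyl on its other side. N6 has no hydrogen on it. Partner B is a two-carbon chain with bromine at one end. C9 is the methylene carbon of that chain, and it holds Br5. Reading the two sides of the arrow, N6-C9 forms and C9-Br5 breaks. On the right N6 carries four carbons and a formal positive charge, and Br5 stands alone as bromide.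

From these structures the forecaster asked three things: how high the barrier should be, how long the two changing bonds should be at the transition state, and where that state should sit on the path. The forecaster reasoned that the ketone group one carbon from N6 would pull some electron density away inductively. It expected N6 to be a somewhat weaker nucleophile on that account. The forecaster concluded that the barrier should come out slightly higher for that reason. The forecaster expected C9-Br5 to be stretched well past its normal length, since bromide would be leaving with considerable charge. It expected N6-C9 to be still long at that point, well beyond its final value. The forecaster judged that the transition state would be central, midway along the path.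

In the calculation, the path runs in one stage. The path opens with C9-Br5 at 2.00 Å at the reactant end of the path, and the saddle point has C9-Br5 at 2.48 Å at the transition state. For the carbon-bromine bond, the forecast of 2.45 Å for C9-Br5 is 0.03 Å shorter than the calculated value and counts as a hit. The product structure has N6-C9 at 1.53 Å at the product end of the path, and the optimised saddle point has N6-C9 at 2.34 Å at the transition state. The forecast of 2.15 Å for N6-C9 is 0.19 Å shorter than the calculated value.

How far have the two bonds come at that point? Charges are IAO charges and bond orders are Wiberg bond orders in the IAO basis, at B3LYP-D3(BJ)/ma-def2-SVP (with p functions on hydrogen). The optimised structure has an N6-C9 bond order of 0.28 at the transition state and a C9-Br5 bond order of 0.49. N6-C9 has made 30% of its change in bond order, and C9-Br5 has made 48% of its change in bond order. The two forming and breaking bonds have made 39% of their change in bond order on average, and the structure has a synchronicity of 0.77 at the transition state. As for the place of the saddle point on the path, the blind forecast that the transition state would be central does not hold: this is an early transition state.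

Partner A has given up 0.25 e of charge at the transition state, and partner B has taken up 0.25 e of charge at the transition state. On the leaving side the path has Br5 with a charge of -0.17 e at the reactant end of the path and Br5 with a charge of -0.61 e at the transition state.

Now to what the step costs. The level is ωB97M-V/def2-TZVP//B3LYP-D3(BJ)/ma-def2-SVP (with p functions on hydrogen) in a conductor-like polarizable continuum model of acetonitrile and the energies are given in free energy (harmonic, 1 M), unless something else is named; a barrier is counted from the complex of the two partners; the geometries were optimised in that medium too. What does it take to bend the partners into the shape of the saddle point? The electronic distortion energy of partner A at B3LYP-D3(BJ)/ma-def2-SVP (with p functions on hydrogen) in a conductor-like polarizable continuum model of acetonitrile, 2.2 kcal/mol, is smaller than that of partner B, 17.7 kcal/mol. Against that stands an electronic interaction energy of -12.5 kcal/mol between the two distorted partners at the transition state at B3LYP-D3(BJ)/ma-def2-SVP (with p functions on hydrogen) in a conductor-like polarizable continuum model of acetonitrile. On the electronic side the calculation has a barrier of 7.5 kcal/mol in electronic energy above the separated molecules at B3LYP-D3(BJ)/ma-def2-SVP (with p functions on hydrogen) in a conductor-like polarizable continuum model of acetonitrile. The step as a whole has a reaction energy in free energy (harmonic, 1 M) between the minima at the two ends of the path at ωB97M-V/def2-TZVP//B3LYP-D3(BJ)/ma-def2-SVP (with p functions on hydrogen) in a conductor-like polarizable continuum model of acetonitrile that comes to -18.8 kcal/mol. The climb that a chemist plans around comes out as a barrier of 18.2 kcal/mol in free energy (harmonic, 1 M) above the complex of the two partners at ωB97M-V/def2-TZVP//B3LYP-D3(BJ)/ma-def2-SVP (with p functions on hydrogen) in a conductor-like polarizable continuum model of acetonitrile. The blind forecast of 24.0 kcal/mol for the barrier in free energy (harmonic, 1 M) above the complex of the two partners at ωB97M-V/def2-TZVP//B3LYP-D3(BJ)/ma-def2-SVP (with p functions on hydrogen) in a conductor-like polarizable continuum model of acetonitrile lies 5.8 kcal/mol over the calculated value.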